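Student: How does this ylide add to the alkyne, and how high is the barrier on the way?

Tutor: Start with the groups on the reacting atoms in the reaction as drawn: `CC/[CH:1]=[N+:3](/C)[CH2-:4].c1cncc([C:2]#[CH:9])c1>>CC[C@@H:1]1[N:3](C)[CH2:4][C:2](c2cccnc2)=[CH:9]1`. On the left, C1 carries an ethyl group and one hydrogen, and a double bond ties it to N3. N3 carries a methyl group and the formal positive charge. C4 is a methylene end with the formal negative charge, and it is bonded to N3 as well. So C1, N3 and C4 make a chain of three atoms with the nitrogen in the middle. In the partner, C2 and C9 are the two carbons of the triple bond: C2 carries the pyridine ring, and C9 carries one hydrogen.

The step drawn here, read from left to right, is a 1,3-dipolar cycloaddition of an azomethine ylide to an alkyne.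

Now the bonds. Two bonds form, C1-C9 and C4-C2. C1-N3 drops to a single bond. The triple bond between C2 and C9 is a double bond in the product, and the formal charges on N3 and C4 are gone. The drawn product has a ring of five atoms, with the nitrogen and four carbons as its members and one carbon-carbon double bond inside it. The ethyl group, the methyl group and the pyridine ring all stay on the atoms that held them. C1 now bears four different groups.

The path has a single stage. Two conventions apply to what comes next. Barriers are counted from the complex of the two partners; unless something else is named they are given in electronic energy, in the gas phase, at B3LYP-D3(BJ)/def2-SVP. The bond orders are of Wiberg's kind, in the IAO basis.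

Where along the stretch in which C1-C9 and C4-C2 change does the transition state lie? The transition state comes at 20% of the stretch of the path in which the bonds change. Look at C1 and C9, and at C4 and C2, at that point: 20% into the stretch of the path in which the bonds change, the electronic energy at B3LYP-D3(BJ)/def2-SVP in the gas phase stands at 2.3 kcal/mol above the complex of the two partners; C1-C9 is 2.41 Å long (bond order 0.23), C4-C2 is 2.68 Å long (0.14).

How high is this saddle point? The calculation gives a barrier in electronic energy above the complex of the two partners at B3LYP-D3(BJ)/def2-SVP in the gas phase that comes to 2.3 kcal/mol. Beside it stands a barrier in electronic energy above the complex of the two partners at ωB97M-V/def2-TZVP//B3LYP-D3(BJ)/def2-SVP in the gas phase that comes to 4.3 kcal/mol.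

How far have the two forming bonds come at the transition state? The two forming bonds have made 16% of their change in bond order at the transition state, on average: by that measure (under 40% early, over 60% late) it is early; where it lies on the way, in per cent of the stretch, is another measure.

Now take C1-C9 and C4-C2 once more: 76% into the stretch of the path in which the bonds change, the electronic energy at B3LYP-D3(BJ)/def2-SVP in the gas phase stands at 37.9 kcal/mol below the complex of the two partners; C1-C9 is 1.68 Å long (bond order 0.90), C4-C2 is 1.93 Å long (0.75). The point at 76% of that stretch is not the path's end: its energy stands 40.9 kcal/mol above the minimum at the product end of the path. The whole step comes with a reaction energy of -78.8 kcal/mol in electronic energy between the minima at the two ends of the path at B3LYP-D3(BJ)/def2-SVP in the gas phase.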